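`[CH:6]#[N+:9][CH2-:2].COc1cccc([C:5]#[C:7]C)c1>>COc1cccc([C:5]2=[C:7](C)[CH2:2][N:9]=[CH:6]2)c1`

`C[C:6]#[N+:9][CH2-:2].COc1cccc([C:5]#[C:7]C)c1>>COc1cccc([C:5]2=[C:7](C)[CH2:2][N:9]=[C:6]2C)c1`

Read from left to right, both reactions drawn here are of one class: each is a 1,3-dipolar cycloaddition of a nitrile ylide to an alkyne.

The hydrogen member and the methyl member share one alkyne and the same two new bonds. The alkyne has two different ends: C5 carries a benzene ring with a methoxy group meta to the alkyne, and C7 carries a methyl group. The partner in each reaction is a nitrile ylide, a chain of the three atoms C6, N9 and C2, with a positive formal charge on N9 and a negative formal charge on the methylene end C2. In both members C6-C5 forms and C2-C7 forms, and no bond breaks as drawn. C6 is therefore joined to the aryl-bearing alkyne carbon, and the methylene carbon C2 to the methyl-bearing one. A five-membered ring closes, made of C5, C7, C2, N9 and C6. C5-C7, a triple bond in the alkyne, is a double bond in the ring, and the carbon-nitrogen triple bond of the ylide is likewise a double bond there, with both formal charges gone. The one group that differs sits on C6, an atom that gains a bond: the hydrogen member has a hydrogen atom on C6, and the methyl member has a methyl group there. Each product is a neutral ring with one nitrogen atom, holding the aryl group on C5, a methyl group on C7 and a methylene unit at C2; the two products differ only in the group on C6.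

Both members' barriers are counted from the separated molecules; the geometries come from B3LYP-D3(BJ)/def2-SVP for both levels; a gap is called only where it is larger than 1.0 kcal/mol; the numbers compared are electronic energies in the gas phase.

At B3LYP-D3(BJ)/def2-SVP the barrier is 10.0 kcal/mol for the hydrogen member and 6.5 kcal/mol for the methyl member; the methyl member's is the lower by 3.5 kcal/mol.

At B3LYP-D3(BJ)/def2-TZVP, the hydrogen member has a barrier of 11.2 kcal/mol and the methyl member one of 8.3 kcal/mol; the methyl member's is the lower by 2.9 kcal/mol.

Going from B3LYP-D3(BJ)/def2-SVP to B3LYP-D3(BJ)/def2-TZVP, the barrier of the hydrogen member moves by +1.2 kcal/mol, that of the methyl member by +1.8 kcal/mol; taken as the methyl member's barrier less the hydrogen member's, the gap is -3.5 kcal/mol at B3LYP-D3(BJ)/def2-SVP and -2.9 kcal/mol at B3LYP-D3(BJ)/def2-TZVP, a move of 0.6 kcal/mol.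

Across 136 counted pairs of 153 reactions in this class, by size, the median move is 1.6 kcal/mol for a barrier and 0.3 kcal/mol for a gap, and eight gaps of ten move by 0.6 kcal/mol or less; of the 99 pairs whose gap is called at B3LYP-D3(BJ)/def2-SVP, the order is kept at B3LYP-D3(BJ)/def2-TZVP by 87, turned round by none and too close to call for 12; this pair is one of those counted.

When a further pair of the class is taken up, the estimate of the gap at B3LYP-D3(BJ)/def2-TZVP is the gap at B3LYP-D3(BJ)/def2-SVP, to within 0.6 kcal/mol in eight cases of ten; a single barrier is another matter: its median move, 1.6 kcal/mol, is at least twice the gap's, 0.3 kcal/mol; what is counted is how the change of level carries through a pair, not the error of either level.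

Worked on this pair: a move of 0.6 kcal/mol, within the 0.6 kcal/mol that eight of ten keep; the methyl member has the lower barrier at B3LYP-D3(BJ)/def2-SVP and at B3LYP-D3(BJ)/def2-TZVP alike: the order holds.

How often such an estimate holds was counted on some computed cases of the class; for further cases it may hold less often.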